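`[H]/[O+:8]=[C-:1]/[CH:6](C)OC`

Two bonds to one hydrogen carry this step: C6-H6 breaks and C1-H6 forms. The reactant `[H]/[O+:8]=[C-:1]/[CH:6](C)OC` is drawn with a formal negative charge on C1 and a formal positive charge on O8, and C1 stands next to C6, the carbon that bears H6, a methyl group and a methoxy group. In the product `CO/[C:6](C)=[CH:1]\[OH:8]` the former H6 stands on C1, O8 is a plain hydroxyl oxygen, and neither atom has a formal charge. The drawn structures show two further changes in the same step. C6-C1 rises to a double bond. C1-O8 drops to a single bond. H6 moves between two carbons that are themselves bonded, so the reacting atoms C1, C6 and H6 form a ring of three atoms at the saddle point.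

The whole event reads `[H]/[O+:8]=[C-:1]/[CH:6](C)OC>>CO/[C:6](C)=[CH:1]\[OH:8]`. The saddle point and the minima on both sides of it were optimised at B3LYP-D3(BJ)/def2-SVP in the gas phase, and every other level enters as a single point on those structures. Three questions are open. How high is the barrier to this shift of hydrogen? How much energy separates the two ends of the path? How much does each number move when the level is changed?

A convention comes before any number: unless something else is named, an energy here is an electronic energy at B3LYP-D3(BJ)/def2-SVP in the gas phase, and a barrier is counted from the minimum at the reactant end of the path. For the climb to the saddle point the calculation finds a barrier in electronic energy above the minimum at the reactant end of the path at B3LYP-D3(BJ)/def2-SVP in the gas phase that comes to 13.6 kcal/mol. Across the whole path it finds a reaction energy in electronic energy between the minima at the two ends of the path at B3LYP-D3(BJ)/def2-SVP in the gas phase that comes to -44.6 kcal/mol.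

The nearest neighbour by name is the same level with the dispersion term taken away. There the result is a barrier in electronic energy above the minimum at the reactant end of the path at B3LYP/def2-SVP//B3LYP-D3(BJ)/def2-SVP in the gas phase that comes to 13.5 kcal/mol. As for the term itself, at B3LYP-D3(BJ)/def2-SVP, in electronic energy, the D3(BJ) dispersion term moves the barrier, counted from the minimum at the reactant end of the path, by 0.2 kcal/mol, which counts as about the same. The two ends of the path are then separated by a reaction energy in electronic energy between the minima at the two ends of the path at B3LYP/def2-SVP//B3LYP-D3(BJ)/def2-SVP in the gas phase that comes to -44.6 kcal/mol.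

Next in the series comes a level that differs in both parts of its name. The single points there give a barrier in electronic energy above the minimum at the reactant end of the path at M06-2X/def2-TZVP//B3LYP-D3(BJ)/def2-SVP in the gas phase that comes to 14.5 kcal/mol. Set against the geometry's own level, going from B3LYP-D3(BJ)/def2-SVP to M06-2X/def2-TZVP//B3LYP-D3(BJ)/def2-SVP, in electronic energy in the gas phase, moves the barrier, counted from the minimum at the reactant end of the path, by 0.8 kcal/mol, which counts as about the same. The product end is placed by a reaction energy in electronic energy between the minima at the two ends of the path at M06-2X/def2-TZVP//B3LYP-D3(BJ)/def2-SVP in the gas phase that comes to -43.3 kcal/mol.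

The remaining level shares its basis set with the one just treated. Its single points yield a barrier in electronic energy above the minimum at the reactant end of the path at ωB97M-V/def2-TZVP//B3LYP-D3(BJ)/def2-SVP in the gas phase that comes to 15.1 kcal/mol. With it goes a reaction energy in electronic energy between the minima at the two ends of the path at ωB97M-V/def2-TZVP//B3LYP-D3(BJ)/def2-SVP in the gas phase that comes to -40.4 kcal/mol. Measured once again against the starting level, going from B3LYP-D3(BJ)/def2-SVP to ωB97M-V/def2-TZVP//B3LYP-D3(BJ)/def2-SVP, in electronic energy in the gas phase, raises the barrier, counted from the minimum at the reactant end of the path, by 1.5 kcal/mol.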